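Question: for the rearrangement `CO/[CH:4]=[CH:6]/[O:7][CH2:8][CH:1]=[CH2:2]>>CO[C@@H:4]([CH2:2][CH:1]=[CH2:8])[CH:6]=[O:7]`, where along the path does the transition state lie, how high is it, and in what sequence do the two sigma bonds change?

Start with the groups on the reacting atoms of `CO/[CH:4]=[CH:6]/[O:7][CH2:8][CH:1]=[CH2:2]`. C4 carries a methoxy group and is joined by a double bond to C6. C6 is bonded to the ether oxygen O7, and O7 is bonded to the methylene carbon C8. C8 is attached to C1, which is joined by a double bond to the terminal methylene carbon C2. The six atoms C4, C6, O7, C8, C1 and C2 make up the ring of the transition state, which has the chair shape. In going to `CO[C@@H:4]([CH2:2][CH:1]=[CH2:8])[CH:6]=[O:7]`, C4-C2 forms and O7-C8 breaks. C6-O7 rises to a double bond, giving the aldehyde, and C8-C1 rises to a double bond, giving the new terminal alkene. C4-C6 drops to a single bond, and C1-C2 drops to a single bond. C4 ends up with four different neighbours and is the stereocentre of the product.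

What would one expect from the structures alone? The forecaster reasoned that the lone pair of the methoxy group on C4 would donate into the loosening system of the transition state. It expected the barrier to be reduced by this relative to an allyl vinyl ether that has no such group. On the timing, the forecaster argued that the carbon-oxygen bond should loosen before the carbon-carbon bond closes, because it judged the breaking bond to be the weaker and more polarizable one. The forecaster thought that the methoxy group would push the timing further in that direction. The saddle point was expected to sit roughly midway between the two ends. The forecaster pictured a single passage over one saddle, and it expected no intermediate on the way.

Now follow the path. Two conventions come beforehand. For the energies, unless something else is named, an energy here is an electronic energy at B3LYP-D3(BJ)/def2-SVP in the gas phase, and a barrier is counted from the minimum at the reactant end of the path. For the bonds, the bond orders are of Wiberg's kind, in the IAO basis and the charges are IAO charges.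

On the reactant side of the saddle, look at the two sigma bonds across the ring: 26% into the stretch of the path in which the bonds change, the electronic energy at B3LYP-D3(BJ)/def2-SVP in the gas phase stands at 19.2 kcal/mol above the minimum at the reactant end of the path; C4-C2 is 2.53 Å long (bond order 0.15), O7-C8 is 1.77 Å long (0.63). The next thing to ask is where the top of the profile stands, and the transition state lies at 39% of the stretch of the path in which the bonds change. For the height of that top the calculation gives a 21.5 kcal/mol barrier in electronic energy above the minimum at the reactant end of the path at B3LYP-D3(BJ)/def2-SVP in the gas phase. On the same geometries the calculation also gives a 28.0 kcal/mol barrier in electronic energy above the minimum at the reactant end of the path at ωB97M-V/def2-TZVP//B3LYP-D3(BJ)/def2-SVP in the gas phase. On the height: the blind forecast of 25.0 kcal/mol for the barrier in electronic energy above the minimum at the reactant end of the path at B3LYP-D3(BJ)/def2-SVP in the gas phase came out 3.5 kcal/mol too high.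

Beyond the saddle, look again at the same two bonds and at the energy: 75% into the stretch of the path in which the bonds change, the electronic energy at B3LYP-D3(BJ)/def2-SVP in the gas phase stands at 9.5 kcal/mol above the minimum at the reactant end of the path; C4-C2 is 1.99 Å long (bond order 0.68), O7-C8 is 2.32 Å long (0.09).

The questions on timing remain. For the breaking bond, O7-C8 reaches half of its change at 35% of the stretch of the path in which the bonds change. For the forming bond, C4-C2 reaches half of its change at 58% of that stretch. On the sequence: the blind forecast that O7-C8 would change before C4-C2 along the path holds: along the path C4-C2 lags behind O7-C8. On the place of the saddle: the forecast that the transition state would be central holds: judged by how far the bond changes have come, the transition state is central. On the course of the path: the forecast that the path would run in one stage holds: the path runs in one stage.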